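Which bonds have to be made and broken in `N#C[c:4]1[cH:9][cH:2]o[cH:5]1.N#C[C:8]#[CH:3]>>N#C[C:4]1=[CH:9][C@@H:2]2O[C@H:5]1[C:8](C#N)=[CH:3]2`, and what sits at the reacting atoms? The step drawn here, read from left to right, is a Diels-Alder reaction with an alkyne as the dienophile. Two bonds form, C2-C3 and C5-C8, and no pair of atoms loses its bond altogether. The diene is the furan `N#C[c:4]1[cH:9][cH:2]o[cH:5]1`, a five-membered ring of four carbons and one oxygen. Its termini are C2 and C5, the two ring carbons bonded to oxygen, and each carries one hydrogen. Between them lie C9, with one hydrogen, and C4, which bears a cyano group. The dienophile is the terminal alkyne `[CH:3]#[C:8]C#N`: C3 carries one hydrogen and C8 carries a cyano group. In the furan ring, C2-C9 drops to a single bond, C4-C5 drops to a single bond, and C9-C4 rises to a double bond. C3-C8, a triple bond in the alkyne, is a double bond on the product side. The product `N#C[C:4]1=[CH:9][C@H:2]2[CH:3]=[C:8](C#N)[C@@H:5]1O2` is a bridged bicycle: a six-membered carbon ring with the furan oxygen as a bridge across it. The bridgeheads are C2 and C5, each bonded to that oxygen and to one hydrogen. All energies are electronic energies in the gas phase; by reaction energy is meant the difference between the separate, relaxed molecules of the two sides; the two levels differ in how the energy is computed, not in the structures: the geometries are those of B3LYP-D3(BJ)/def2-SVP. This step's reaction energy reads -7.4 kcal/mol at B3LYP/def2-SVP and -13.7 kcal/mol at B3LYP-D3(BJ)/def2-SVP; the shift is -6.3 kcal/mol. In this class, with 121 steps counted, the shift has its median at -8.6 kcal/mol; -10.8 kcal/mol to -6.9 kcal/mol holds eight of ten; this step is among those counted and lies over that span. As to a further step of the class, the estimate of the reaction energy at B3LYP-D3(BJ)/def2-SVP is the value at B3LYP/def2-SVP less 8.6 kcal/mol, with a margin of 2.2 kcal/mol, that span's farthest reach from its median; that margin is on the change of level alone. For this step the rule yields -7.4 kcal/mol less 8.6 kcal/mol, that is -16.0 kcal/mol; the calculation at B3LYP-D3(BJ)/def2-SVP has -13.7 kcal/mol, a gap of 2.3 kcal/mol, outside the margin.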